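`O1C[CH2:7][N:1]([C:5](=[O:4])[C:6]2[N:3]3[C@@H]([C@@H](OC)C3=O)S(CC=2COC(C)=O)(=O)=O)[CH2:2]C1`

Every bond stays in this step: the morpholine ring remains on the carbonyl carbon C5, and C5 remains on the ring alkene carbon C6, beside the lactam nitrogen N3.

`O1C[CH2:7][N:1]([C:5](=[O:4])[C:6]2[N:3]3[C@@H]([C@@H](OC)C3=O)S(CC=2COC(C)=O)(=O)=O)[CH2:2]C1`

What moves? The motion is a rotation about the carbon-nitrogen bond of a tertiary amide. The bond in question is C5-N1, with the ring methylenes C2 and C7 on N1. OrbMol v2 (a neural network potential) gave both geometries and energies.

The forecaster had only the drawing and the motion to go on. It reasoned that the acetoxymethyl arm and the lactam carbonyl crowded C5 enough to twist the amide plane well away from the alkene plane, leaving the amide with nearly its full double-bond character. An electron-poor C5, tied to a weak lactam donor and a withdrawing sulfone, pushed the barrier up a little, while the morpholine oxygen weakened N1 as a donor and the gas phase gave the polar amide no help. It pictured the saddle point with N1 pyramidalised, its lone pair turned away from the carbonyl, and without severe clashes, and it settled on a typical tertiary amide barrier, a little lowered. As C2 and C7 were equivalent ring methylenes, it took the end for the start with labels exchanged, and it put the two at almost the same energy. It also pictured the axis stretching at the transition state as the amide lost its resonance.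

Take the geometry first. The side of O4 is held by C7 at the start and by C2 at the end. The torsion angle O4-C5-N1-C2 runs from about 160° at the start to 67° at the saddle and to about 5° at the end, and the dihedral angle O4-C5-N1-C7 goes from about 0° at the start to -61° at the saddle point and to about 175° at the end. At the transition state C7 and C2 straddle the carbonyl plane and lean toward O4. What happens to the axis? At the saddle point C5-N1 reads 1.42 Å; it is 1.36 Å at the start and 1.34 Å at the end. On the axis at the transition state the forecaster said 1.44 Å, which is 0.02 Å too long. The total of the bond angles around N1 goes from 357° at the start to about 340° in the transition state and to 360° at the end. C5-O4 is 1.21 Å at the start, 1.20 Å at the saddle and 1.22 Å at the end, and C5-C6 moves from 1.51 Å at the start to 1.50 Å at the saddle and to 1.51 Å at the end. C6-C5 turns as well on the way: the twist about C6-C5 (zero when flat) goes from about 60° at the start to about 0° at the saddle and to about 85° at the end. Just one of the two ways over the top was calculated.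

Now the energies. The measure is gas-phase electronic energy, from the starting minimum. The step carries a 14.0 kcal/mol barrier. The path began from one starting conformer. The guess for the barrier, 14.5 kcal/mol, was 0.5 kcal/mol too high. The step ends 6.2 kcal/mol below its start, which leaves 20.2 kcal/mol for the reverse step. For end minus start the guess was 0.1 kcal/mol, 6.3 kcal/mol too high. The potential approximates ωB97M-V with def2-TZVPD.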